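Notes to self, reading the groups off the drawing: `COC(=O)[N-:4]/[N+:3](C)=[N:2]/C.c1csc([C:5]#[CH:7])c1>>COC(=O)[N:4]1[N:3](C)[N:2](C)[C:5](c2cccs2)=[CH:7]1`. N4 carries the methyl ester group, a carbonyl attached straight to that nitrogen, and it has the formal minus charge. N3, the middle nitrogen, carries a methyl group and the formal plus charge. N2, at the other end, carries a methyl group too and is double-bonded to N3. On the other partner, C5 holds the thiophene ring, attached through the ring carbon next to sulfur, and C7 is the terminal carbon with its one hydrogen.

The molecule with the ester is an open chain of three nitrogens, with the two opposite formal charges on neighbouring atoms. Its partner is an ethynylthiophene, with C5 and C7 joined by a triple bond.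

The two ends of the nitrogen chain add across that triple bond. N2-C5 forms and N4-C7 forms in the same step. N2-N3 drops to a single bond, and C5-C7 drops to a double bond.

What is new in the product is a five-membered ring of three nitrogens and two carbons. Its nitrogens are neutral, with three single bonds each, and the one double bond of the ring joins C5 and C7.

We have computed 46 reactions of this reaction's class ourselves and counted them into a card (a summary in numbers, counted over reactions of one class); as drawn, each of them is a 1,3-dipolar cycloaddition of an azimine to an alkyne; without exception they pair an azimine that bears methyl groups on its middle nitrogen and one end nitrogen and a group on the other, with a terminal alkyne; where a reaction has more than one path, the card counts the one that bonds the substituted carbon of the alkyne to the methyl-bearing end nitrogen of the dipole; they have 15 to 19 non-hydrogen atoms in all. All energies here are electronic, at ωB97M-V/def2-TZVP//B3LYP-D3(BJ)/def2-SVP in the gas phase, and a barrier is measured from the separated molecules. On the card the middle eight tenths of the barriers run from 10.8 kcal/mol to 17.9 kcal/mol, around a median of 13.3 kcal/mol. Estimating each member by the median of all the others gives a mean absolute error of 2.4 kcal/mol, and 48% of the members come out within two kcal/mol. This reaction's own estimate, made without it, is 13.3 kcal/mol. For this reaction the calculation gives a barrier of 10.4 kcal/mol. That lies under the lower end of the span of the card's middle eight tenths. By 2.9 kcal/mol the estimate is too high: a miss about as large as the card's mean error, 2.4 kcal/mol. At the saddle point, in eight of ten of the card's reactions N2-C5 measures between 2.08 Å and 2.27 Å; the card's estimate is 2.13 Å, the calculated length 2.28 Å; in eight of ten of the card's reactions N4-C7 measures between 2.05 Å and 2.25 Å; the card's estimate is 2.16 Å, the calculated length 2.04 Å. The estimate has the two forming bonds equally long to within 0.03 Å; in the calculation N2-C5 is the longer.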